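In `COC[N:9]=[N+:2]=[N-:6].C[C:7]([N+](=O)[O-])=[CH2:1]>>COC[N:9]1[N:2]=[N:6][CH2:1][C@:7]1(C)[N+](=O)[O-]` the azide `COC[N:9]=[N+:2]=[N-:6]` carries a methoxymethyl group on N9, and N6 is its free terminal nitrogen. The alkene `[CH2:1]=[C:7](C)[N+](=O)[O-]` bears a nitro group and a methyl group on C7, while C1 is an unsubstituted methylene end. Two bonds form, N9-C7 and N6-C1, and the reacting atoms make up a ring of five atoms at the transition state. In the product `COC[N:9]1[N:2]=[N:6][CH2:1][C@:7]1(C)[N+](=O)[O-]` the carbon C7 has four substituents other than hydrogen.

The forecaster reasoned that the nitro group would pull electron density out of the alkene and leave C1 as its depleted end. It mistook N6 for the nucleophilic end, which in an azide is the substituted nitrogen, here N9, and so took the given pairing to be the electronically suited one. The two groups on C7 were expected to hamper the closure there somewhat, but the forecaster judged that the nitro group's help would outweigh this. The barrier should therefore lie under that of a plain alkene. For the reaction energy, the forecaster argued that two sigma bonds would replace two pi bonds and release a good deal of energy. It expected the newly made quaternary carbon, eclipsing in the ring and the lost conjugation of the nitro group to trim that release.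

A convention is needed before any energy is quoted: the level is ωB97M-V/def2-TZVP//B3LYP-D3(BJ)/def2-SVP in the gas phase and the energies are given in electronic energy, unless something else is named; a barrier is counted from the separated molecules. For this saddle point the calculation gives a barrier in electronic energy above the separated molecules at ωB97M-V/def2-TZVP//B3LYP-D3(BJ)/def2-SVP in the gas phase that comes to 17.9 kcal/mol. Concerning that height, the blind forecast of 16.0 kcal/mol for the barrier in electronic energy above the separated molecules at ωB97M-V/def2-TZVP//B3LYP-D3(BJ)/def2-SVP in the gas phase came out 1.9 kcal/mol too low, which counts as a hit. The ring closure comes with a reaction energy of -33.9 kcal/mol in electronic energy between the separate, relaxed molecules of the two sides at ωB97M-V/def2-TZVP//B3LYP-D3(BJ)/def2-SVP in the gas phase. The blind forecast of -28.0 kcal/mol for the reaction energy in electronic energy between the separate, relaxed molecules of the two sides at ωB97M-V/def2-TZVP//B3LYP-D3(BJ)/def2-SVP in the gas phase came out 5.9 kcal/mol too high.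

The same saddle point carries other values once the level is changed: keeping the structures of the saddle point and of the minima on both sides as B3LYP-D3(BJ)/def2-SVP gave them, the barrier in electronic energy above the separated molecules in the gas phase is 11.8 kcal/mol at B3LYP-D3(BJ)/def2-SVP, 11.3 kcal/mol at B3LYP-D3(BJ)/6-31G(d), 16.1 kcal/mol at M06-2X/6-311+G(d,p), 17.1 kcal/mol at ωB97X-D/6-311+G(d,p) and 17.9 kcal/mol at ωB97M-V/def2-TZVP. Each can be referred to the level of the geometries. With the other small basis, set against B3LYP-D3(BJ)/def2-SVP, B3LYP-D3(BJ)/6-31G(d)//B3LYP-D3(BJ)/def2-SVP moves the barrier, counted from the separated molecules, by 0.5 kcal/mol, which counts as about the same, both in electronic energy in the gas phase. For the second functional, set against B3LYP-D3(BJ)/def2-SVP, M06-2X/6-311+G(d,p)//B3LYP-D3(BJ)/def2-SVP raises the barrier, counted from the separated molecules, by 4.4 kcal/mol, both in electronic energy in the gas phase. Finally, set against B3LYP-D3(BJ)/def2-SVP, ωB97X-D/6-311+G(d,p)//B3LYP-D3(BJ)/def2-SVP raises the barrier, counted from the separated molecules, by 5.4 kcal/mol, both in electronic energy in the gas phase.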